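The forecaster thought at once of a methyl group handed from one sulfur to another. The structures are `CC(C)(C)[S-:7]`, an anion with its charge on sulfur, and `C[S+:3](C)[CH3:6]`, a cation with three methyl groups on sulfur. On the way to `[CH3:6][S:7]C(C)(C)C` and `C[S:3]C`, S7-C6 forms and C6-S3 breaks.

How high would the climb be? The forecaster reasoned that sulfur attacking a methyl carbon bound to sulfur should keep the intrinsic barrier down. It reasoned that the transferred group is the smallest alkyl group there is. The forecaster argued that the meeting of an anion with a cation should still help in a polar medium, and the barrier was guessed on those grounds.

Where would the methyl carbon sit between the two sulfur atoms? The forecaster pictured both partial bonds stretched beyond an ordinary single bond between carbon and sulfur. The forecaster reasoned that the product side should be the more stable one and that the leaving group should be a good one. It therefore expected an early transition state, and it expected the breaking bond to be the shorter of the two partial bonds.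

Now to the calculation, beginning with names: partner A is `CC(C)(C)[S-:7]`, which bears S7, and partner B is `C[S+:3](C)[CH3:6]`, which bears S3 and C6.

What does the saddle point look like? The optimised structure has an angle S7-C6-S3 of 178° at the transition state and vibrates with a single imaginary frequency of 488i cm-1. The new bond appears as S7-C6 at 2.59 Å at the transition state, against S7-C6 at 1.82 Å at the product end of the path. The blind forecast of 2.40 Å for S7-C6 at the transition state was 0.19 Å too short.

The old bond comes next. The path starts with C6-S3 at 1.81 Å at the reactant end of the path, and the saddle point has C6-S3 at 2.22 Å at the transition state. On this length, the forecast of 2.25 Å for C6-S3 was 0.03 Å too long, which counts as a hit.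

How is the change in bonding shared out? A word on definitions is needed: the bond orders are of Wiberg's kind, in the IAO basis and the charges are IAO charges, at B3LYP-D3(BJ)/ma-def2-SVP (with p functions on hydrogen). In these terms S7-C6 has made 37% of its change in bond order at the transition state, and C6-S3 has made 45% of its change in bond order. Charge has moved as well: partner A has given up 0.34 e of charge at the transition state. Over both bonds, the two forming and breaking bonds have made 41% of their change in bond order on average at the transition state. As for the place of the saddle point on the path, the blind forecast that the transition state would be early does not hold: this is a central transition state.

What does it cost each partner to reach this geometry? For the energies a convention comes in: what follows is electronic energy at ωB97X-D/def2-TZVP on geometries from B3LYP-D3(BJ)/ma-def2-SVP (with p functions on hydrogen) in a conductor-like polarizable continuum model of acetonitrile wherever nothing else is named, with each barrier counted from the separated molecules; the geometries were optimised in that medium too. Deforming the two molecules is an uneven matter, because the electronic distortion energy of partner A at B3LYP-D3(BJ)/ma-def2-SVP (with p functions on hydrogen) in a conductor-like polarizable continuum model of acetonitrile, 0.1 kcal/mol, is smaller than that of partner B, 19.9 kcal/mol. Against this stands an electronic interaction energy of -11.8 kcal/mol between the two distorted partners at the transition state at B3LYP-D3(BJ)/ma-def2-SVP (with p functions on hydrogen) in a conductor-like polarizable continuum model of acetonitrile.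

How much energy is set free overall? The calculation finds a reaction energy in electronic energy between the separate, relaxed molecules of the two sides at ωB97X-D/def2-TZVP//B3LYP-D3(BJ)/ma-def2-SVP (with p functions on hydrogen) in a conductor-like polarizable continuum model of acetonitrile that comes to -30.3 kcal/mol.

There remains the height of the climb. At the level of the geometries there is a barrier in electronic energy above the separated molecules at B3LYP-D3(BJ)/ma-def2-SVP (with p functions on hydrogen) in a conductor-like polarizable continuum model of acetonitrile that comes to 8.1 kcal/mol. The refined energies yield a barrier in electronic energy above the separated molecules at ωB97X-D/def2-TZVP//B3LYP-D3(BJ)/ma-def2-SVP (with p functions on hydrogen) in a conductor-like polarizable continuum model of acetonitrile that comes to 14.4 kcal/mol. The blind forecast of 10.0 kcal/mol for the barrier in electronic energy above the separated molecules at ωB97X-D/def2-TZVP//B3LYP-D3(BJ)/ma-def2-SVP (with p functions on hydrogen) in a conductor-like polarizable continuum model of acetonitrile was 4.4 kcal/mol too low.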